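`[CH:1]#[N+:6][O-:9].COC(=O)[C:5](C(F)(F)F)=[O:4]`

The ring in which the bonds change has five atoms, C1, N6, O9, C5 and O4, and the reaction as drawn shows where each of them comes from: `[CH:1]#[N+:6][O-:9].COC(=O)[C:5](C(F)(F)F)=[O:4]>>COC(=O)[C@:5]1(C(F)(F)F)[O:9][N:6]=[CH:1][O:4]1`. Two bonds form, C1-O4 and O9-C5, and they close the ring. C5 carries the trifluoromethyl group and the ester group. O4-C5 drops to a single bond, and C1-N6, drawn triple on the left, is drawn double on the right. As drawn, from left to right, this step is a 1,3-dipolar cycloaddition of a nitrile oxide to a carbonyl group.

What has to be known before anyone quotes a barrier for this step? How high does the saddle point stand, counted from what, and in which kind of energy? Is there one number here, or several? The convention has to be fixed ahead of any value: barriers are counted from the separated molecules; unless something else is named they are given in electronic energy, in the gas phase, at ωB97M-V/def2-TZVP//B3LYP-D3(BJ)/def2-SVP. On that footing, the calculation gives a barrier in electronic energy above the separated molecules at ωB97M-V/def2-TZVP//B3LYP-D3(BJ)/def2-SVP in the gas phase that comes to 8.9 kcal/mol.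

Is the bare electronic energy enough? Once zero-point energy is counted, the saddle point has a barrier in electronic energy with zero-point energy above the separated molecules at ωB97M-V/def2-TZVP//B3LYP-D3(BJ)/def2-SVP in the gas phase that comes to 10.3 kcal/mol. How large is that shift? Going from electronic energy to electronic energy with zero-point energy at B3LYP-D3(BJ)/def2-SVP in the gas phase raises the barrier, counted from the separated molecules, by 1.4 kcal/mol.

What of enthalpy? The step has a barrier in enthalpy above the separated molecules at ωB97M-V/def2-TZVP//B3LYP-D3(BJ)/def2-SVP in the gas phase that comes to 9.2 kcal/mol. Going from electronic energy to enthalpy at B3LYP-D3(BJ)/def2-SVP in the gas phase moves the barrier, counted from the separated molecules, by 0.3 kcal/mol, which counts as about the same.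

Free energy is the next thing to ask about, and here the step has a barrier in free energy (harmonic, 1 atm) above the separated molecules at ωB97M-V/def2-TZVP//B3LYP-D3(BJ)/def2-SVP in the gas phase that comes to 21.9 kcal/mol. How large is this shift? Going from electronic energy to free energy (harmonic, 1 atm) at B3LYP-D3(BJ)/def2-SVP in the gas phase raises the barrier, counted from the separated molecules, by 13.0 kcal/mol.

That figure treats every vibration as harmonic, and a sceptic asks what a different treatment does. The treatment of low modes after Grimme gives each vibration an entropy between that of a harmonic oscillator and that of a free rotor, closer to the rotor the softer the vibration, while zero-point energy and enthalpy stay harmonic. With this treatment the step has a barrier in free energy (low modes after Grimme, 1 atm) above the separated molecules at ωB97M-V/def2-TZVP//B3LYP-D3(BJ)/def2-SVP in the gas phase that comes to 22.2 kcal/mol. Going from electronic energy to free energy (low modes after Grimme, 1 atm) at B3LYP-D3(BJ)/def2-SVP in the gas phase raises the barrier, counted from the separated molecules, by 13.3 kcal/mol.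

One choice remains open: the standard state. The harmonic treatment then gives a barrier in free energy (harmonic, 1 M) above the separated molecules at ωB97M-V/def2-TZVP//B3LYP-D3(BJ)/def2-SVP in the gas phase that comes to 20.0 kcal/mol. Going from electronic energy to free energy (harmonic, 1 M) at B3LYP-D3(BJ)/def2-SVP in the gas phase raises the barrier, counted from the separated molecules, by 11.1 kcal/mol. The treatment after Grimme gives a barrier in free energy (low modes after Grimme, 1 M) above the separated molecules at ωB97M-V/def2-TZVP//B3LYP-D3(BJ)/def2-SVP in the gas phase that comes to 20.3 kcal/mol. Going from electronic energy to free energy (low modes after Grimme, 1 M) at B3LYP-D3(BJ)/def2-SVP in the gas phase raises the barrier, counted from the separated molecules, by 11.4 kcal/mol.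

Where does the step lead? The step has a -27.1 kcal/mol reaction energy in electronic energy between the minima at the two ends of the path at B3LYP-D3(BJ)/def2-SVP in the gas phase. The step shows a -35.6 kcal/mol reaction energy in electronic energy between the minima at the two ends of the path at ωB97M-V/def2-TZVP//B3LYP-D3(BJ)/def2-SVP in the gas phase.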